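`N[C:1](=O)[N+:2]([O-:6])=[C:9](N)N`

Two bonds carry this rearrangement: C1-O6 has to be made and C1-N2 has to be given up. The reactant is `N[C:1](=O)[N+:2]([O-:6])=[C:9](N)N`. In it the carbamoyl carbon C1 is bonded to N2, and N2 bears a formal positive charge, a double bond to C9 and the oxide oxygen O6 with its formal negative charge. The product is `N[C:1](=O)[O:6][N:2]=[C:9](N)N`. There C1 hangs on O6, O6 is still joined to N2, and neither atom carries a formal charge. The whole change is written `N[C:1](=O)[N+:2]([O-:6])=[C:9](N)N>>N[C:1](=O)[O:6][N:2]=[C:9](N)N`.

The carbamoyl group moves from one atom to its direct neighbour. While it does so, C1, N2 and O6 are the three atoms to watch, and the two amino groups on C9 stay where they are drawn.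

What is open at this stage? Where on the way from reactant to product does the energy reach its top, and how high is that top? How do the lengths of C1-O6 and C1-N2 stand at chosen places along the way? Does the migration pass through a resting point?

Some conventions come before any number. For the energies, barriers are counted from the minimum at the reactant end of the path; unless something else is named they are given in electronic energy, in the gas phase, at B3LYP-D3(BJ)/def2-SVP. For the bonds, by bond order is meant the Wiberg bond order in the IAO basis, by charge the IAO charge.

The question of a resting point is settled at once: the path runs in one stage.

Now the walk along the path can start at the reactant end. The thing to look at is the distance between O6 and the carbonyl carbon C1, next to the bond that still ties C1 to N2. In the calculation, at 25% of the stretch of the path in which the bonds change the electronic energy at B3LYP-D3(BJ)/def2-SVP in the gas phase is 36.3 kcal/mol above the minimum at the reactant end of the path, with C1-O6 at 1.93 Å (bond order 0.20), C1-N2 at 1.48 Å (0.83).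

Where is the top? According to the computed path, the transition state lies at 38% of the stretch of the path in which the bonds change. A second way to place it is by the bonds themselves: judged by how far the bond changes have come, the transition state is central.

What do the three atoms look like at the top itself? The same pair of distances is the thing to read, and at 38% of the stretch of the path in which the bonds change the electronic energy at B3LYP-D3(BJ)/def2-SVP in the gas phase is 41.7 kcal/mol above the minimum at the reactant end of the path, with C1-O6 at 1.67 Å (bond order 0.48), C1-N2 at 1.57 Å (0.63).

How far along does each bond pass the midpoint of its own change? For the bond that is made, C1-O6 reaches half of its change at 40% of the stretch of the path in which the bonds change. For the bond that is given up, C1-N2 reaches half of its change at 44% of that stretch.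

How high is the top? The path's own energy profile yields a barrier in electronic energy above the minimum at the reactant end of the path at B3LYP-D3(BJ)/def2-SVP in the gas phase that comes to 41.7 kcal/mol. A single-point energy on the same geometries yields a barrier in electronic energy above the minimum at the reactant end of the path at ωB97M-V/def2-TZVP//B3LYP-D3(BJ)/def2-SVP in the gas phase that comes to 38.7 kcal/mol.

What remains is the product end. There the carbamoyl carbon is to be sought on the oxygen, and the contact of C1 with N2 is what to check: at 99% of the stretch of the path in which the bonds change the electronic energy at B3LYP-D3(BJ)/def2-SVP in the gas phase is 7.7 kcal/mol above the minimum at the reactant end of the path, with C1-O6 at 1.40 Å (bond order 0.91), C1-N2 at 2.20 Å (0.03).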